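Start with the ring of four reacting atoms at the saddle point of this step. Which atoms are they? You find them in the reaction as drawn: `O=[C:3]=[N:2]C(O)O.[CH4:5]>>O=[C:3]([NH:2]C(O)O)[CH3:5]`. The steps of one class all share one pattern of changing bonds between the same elements; in this step a carbon-carbon bond forms, a hydrogen-nitrogen bond forms, a carbon-hydrogen bond breaks and a carbon-nitrogen double bond becomes a single bond; the members are steps that start from two molecules, taken from a public data set and computed anew. Membership goes by the changing bonds and by which of them share an atom, not by what else the molecules bear; the largest member has 10 non-hydrogen atoms.

Take the two molecules in turn. What is `O=[C:3]=[N:2]C(O)O`? It is an isocyanate: a chain of oxygen, C3 and N2 joined by two double bonds, with the oxygen at the end of the chain. On its other side N2 carries an unlabelled carbon, and that carbon bears two hydroxyl groups and one hydrogen. What is `[CH4:5]`? It is methane, with the carbon labelled C5 and one of its four hydrogens named H5.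

Now you can name the ring of the saddle point: C5, H5, N2 and C3. In the reactants, C5 is bonded to H5 and N2 is bonded to C3, while the two molecules are still apart. Which bonds change? C5-H5 breaks. N2-H5 forms, and H5 now sits on nitrogen. C5-C3 forms, a new carbon-carbon bond that joins the two molecules. N2-C3 drops to a single bond.

What is new in the amide `[CH3:5][C:3](=O)[NH:2]C(O)O`? C3 now bears a methyl group, and N2 now bears a hydrogen.

The two barriers are taken from the separated molecules; one level serves throughout, B3LYP-D3(BJ)/def2-SVP, for geometries and harmonic frequencies too; free energies are for ideal gases at 1 atm each, 298.15 K; in this class two molecules meet at the saddle point. From electronic to Gibbs free energy a barrier adds three changes: zero-point energy, thermal enthalpy, and entropy times minus the temperature. This step's barrier is 68.5 kcal/mol in electronic energy and 76.5 kcal/mol in free energy: a correction of +8.0 kcal/mol. At the saddle point the two partners travel and tumble as one body; the free motion that is lost shows in the entropy term, +10.7 kcal/mol by itself. Among 75 steps of this class the correction runs from +7.4 kcal/mol to +11.2 kcal/mol in four cases of five, with +9.0 kcal/mol as its median; the step told here lies inside that range. For a further step of the class: its electronic barrier plus 9.0 kcal/mol, margin 2.2 kcal/mol: enough in at least four of five counted steps. Here: 68.5 kcal/mol plus 9.0 kcal/mol makes 77.5 kcal/mol, against 76.5 kcal/mol computed: 1.0 kcal/mol apart, inside the margin.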